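`O=C[C:4]1=[CH:1][CH:6]=[CH:3][C@H:2]1[SiH3:8]`

What happens to the silyl group on this formyl-bearing ring, and how high is the barrier for it?

Start with the groups on the ring. The silyl group sits on C2, which also carries one hydrogen, and the formyl group sits on C4, the ring neighbour of C2. So the two groups stand on adjacent carbons of a five-membered carbon ring. The reaction as drawn is `O=C[C:4]1=[CH:1][CH:6]=[CH:3][C@H:2]1[SiH3:8]>>O=C[C@:4]1([SiH3:8])[CH:1]=[CH:6][CH:3]=[CH:2]1`.

Read the left side round the ring: C2 is joined to C3 and to C4, C4 is joined to C1, C1 to C6, and C6 to C3. In the reactant the double bonds are C4-C1 and C6-C3, and C1-C6 and C2-C3 are single. That makes C2 the one ring carbon with four single bonds, and C4 the one doubly bonded ring carbon that bears no hydrogen.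

Now look at the right side. The silyl group is on C4 and C2 has kept its hydrogen, so the silyl group has passed from one ring carbon to its neighbour. Si8-C2 breaks and Si8-C4 forms, in the same step. The double bonds of the ring change places as well. C2-C3 rises to a double bond and C1-C6 rises to a double bond, and C4-C1 drops to a single bond and C6-C3 drops to a single bond. The product again has a five-membered ring with two double bonds, and C4 is now the carbon with four single bonds: to silicon, to the formyl carbon, to C1 and to C2. The formyl group stays on C4 throughout, its carbon-oxygen double bond drawn alike on both sides, and the silyl group keeps its three hydrogens. C2 in the reactant is drawn as a stereocentre; C4 in the product carries a stereo mark only because the labels tell its otherwise identical ring branches apart.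

What remains to ask is how high the barrier of this shift is.

No structure was relaxed in a solvent: each number there rests on single points at the gas-phase geometries and is set against the gas phase; energies are electronic, at B3LYP-D3(BJ)/def2-SVP, the barrier counted from the minimum at the reactant end of the path; 0.5 kcal/mol or less counts as about the same.

The calculation gives the shift of the silyl group from C2 to C4 a barrier of 17.4 kcal/mol in the gas phase.

The conductor-like model raises the barrier by 0.7 kcal/mol in acetonitrile and raises it by 0.4 kcal/mol in toluene: the second counts as about the same as in the gas phase.

SMD raises the barrier by 0.5 kcal/mol in acetonitrile and raises it by 0.3 kcal/mol in toluene: both count as about the same as in the gas phase.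

Which of the two continuum models is used, the conductor-like one or SMD, moves the barrier by no more than 0.5 kcal/mol for either solvent.

Charges are IAO charges.

The labelled atoms are the ring carbons C1, C2, C3, C4 and C6 and the silicon Si8, and at them Si8-C4 forms, Si8-C2 breaks, C2-C3 rises to a double bond, C1-C6 rises to a double bond, C4-C1 drops to a single bond and C6-C3 drops to a single bond.

Signs aside, the labelled atoms bear 0.14 e more charge at the transition state than at the reactant end of the path.

Of every 100 steps computed alike whose labelled atoms bear over 0.10 e more charge, signs aside, at the transition state, acetonitrile in the conductor-like model lowers the barrier in 64, leaves it about the same in 20 and raises it in 16: this step is one of the 16 with the higher barrier; in SMD acetonitrile leaves this step's barrier about the same.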